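Two bonds have to be made in `Fc1cccc([C:1]([CH:2]=[C:5]=[O:3])=[O:10])c1.C[C:9]#[CH:4]>>C[c:9]1[c:5](=[O:3])[cH:2][c:1](-c2cccc(F)c2)[o:10][cH:4]1`: O10-C4 and C5-C9 form, and nothing is drawn as broken outright. O10 is the ketone oxygen on C1, and C4 is the hydrogen-bearing end of the alkyne. C5 is the ketene carbon that holds O3, and C9 is the alkyne carbon that carries the methyl group. The rest of the skeleton has to shift around those new bonds: O10-C1 drops to a single bond, C2-C5 drops to a single bond, C4-C9 drops to a double bond, and C1-C2 rises to a double bond. The product is a six-membered ring with one oxygen in it. The fluorophenyl group stays on C1, the methyl group stays on C9, and O3 becomes the ring ketone oxygen.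

The step drawn here, read from left to right, is a [4+2] cycloaddition of an alpha-oxoketene with an alkyne to a 4H-pyran-4-one.

How high is the pass between these two partners? When a chemist quotes that barrier, which number is meant, given that one saddle point can be priced in several kinds of energy, by several methods and in several media? How far does the figure move with each of those choices?

For a working number, energies are given in electronic energy at ωB97M-V/def2-TZVP//B3LYP-D3(BJ)/def2-SVP in the gas phase, unless something else is named, and a barrier is counted from the separated molecules. The calculation puts the pass at a barrier in electronic energy above the separated molecules at ωB97M-V/def2-TZVP//B3LYP-D3(BJ)/def2-SVP in the gas phase that comes to 24.6 kcal/mol. Counting zero-point motion brings a barrier in electronic energy with zero-point energy above the separated molecules at ωB97M-V/def2-TZVP//B3LYP-D3(BJ)/def2-SVP in the gas phase that comes to 25.9 kcal/mol. Enthalpy is the next kind along, with a barrier in enthalpy above the separated molecules at ωB97M-V/def2-TZVP//B3LYP-D3(BJ)/def2-SVP in the gas phase that comes to 25.3 kcal/mol.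

What a rate constant depends on is the cost of reaching the saddle point at a given temperature, with heat and entropy both counted. That cost in its plainest form here is a barrier in free energy (harmonic, 1 atm) above the separated molecules at ωB97M-V/def2-TZVP//B3LYP-D3(BJ)/def2-SVP in the gas phase that comes to 37.1 kcal/mol. A different treatment of the low modes gives a barrier in free energy (low modes after Grimme, 1 atm) above the separated molecules at ωB97M-V/def2-TZVP//B3LYP-D3(BJ)/def2-SVP in the gas phase that comes to 37.8 kcal/mol. A switch of standard state brings a barrier in free energy (harmonic, 1 M) above the separated molecules at ωB97M-V/def2-TZVP//B3LYP-D3(BJ)/def2-SVP in the gas phase that comes to 35.2 kcal/mol. With both choices made, the chemist has a barrier in free energy (low modes after Grimme, 1 M) above the separated molecules at ωB97M-V/def2-TZVP//B3LYP-D3(BJ)/def2-SVP in the gas phase that comes to 35.9 kcal/mol.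

Now hold the structures still and change the method. Keeping the structures of the saddle point and of the minima on both sides as B3LYP-D3(BJ)/def2-SVP gave them, the barrier in electronic energy above the separated molecules in the gas phase is 16.3 kcal/mol at B3LYP-D3(BJ)/def2-SVP, 20.6 kcal/mol at B3LYP/6-31G(d), 24.4 kcal/mol at M06-2X/6-311+G(d,p), 22.0 kcal/mol at ωB97X-D/def2-SVP and 24.6 kcal/mol at ωB97M-V/def2-TZVP. Taken one method at a time, going from B3LYP-D3(BJ)/def2-SVP to B3LYP/6-31G(d)//B3LYP-D3(BJ)/def2-SVP, in electronic energy in the gas phase, raises the barrier, counted from the separated molecules, by 4.3 kcal/mol. In the same way, going from B3LYP-D3(BJ)/def2-SVP to ωB97X-D/def2-SVP//B3LYP-D3(BJ)/def2-SVP, in electronic energy in the gas phase, raises the barrier, counted from the separated molecules, by 5.7 kcal/mol. The third comparison is this one: going from B3LYP-D3(BJ)/def2-SVP to M06-2X/6-311+G(d,p)//B3LYP-D3(BJ)/def2-SVP, in electronic energy in the gas phase, raises the barrier, counted from the separated molecules, by 8.1 kcal/mol.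

The surrounding medium comes last, with two continuum treatments for each of two solvents. Going from the gas phase to a conductor-like polarizable continuum model of acetonitrile at B3LYP-D3(BJ)/def2-SVP, in electronic energy, raises the barrier, counted from the separated molecules, by 3.3 kcal/mol, and going from the gas phase to the SMD (solvation model based on density) continuum model of acetonitrile at B3LYP-D3(BJ)/def2-SVP, in electronic energy, raises the barrier, counted from the separated molecules, by 3.5 kcal/mol. Going from the gas phase to a conductor-like polarizable continuum model of toluene at B3LYP-D3(BJ)/def2-SVP, in electronic energy, raises the barrier, counted from the separated molecules, by 1.8 kcal/mol, and going from the gas phase to the SMD (solvation model based on density) continuum model of toluene at B3LYP-D3(BJ)/def2-SVP, in electronic energy, raises the barrier, counted from the separated molecules, by 2.0 kcal/mol.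

The ring closure ends with a -52.4 kcal/mol reaction energy in electronic energy between the minima at the two ends of the path at ωB97M-V/def2-TZVP//B3LYP-D3(BJ)/def2-SVP in the gas phase. The geometry's own method reports a -57.6 kcal/mol reaction energy in electronic energy between the minima at the two ends of the path at B3LYP-D3(BJ)/def2-SVP in the gas phase.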